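Which carbon of the alkene bonds to the oxygen of the dipole, and what barrier goes with each way of joining and each shape of the transition state?

The dipole is `C/[N+:6]([O-:3])=[CH:5]/C1CC1`: O3 and C5 are both bonded to N6, which also bears a methyl group, and C5 bears the cyclopropyl ring. The alkene is `C/[CH:4]=[CH:8]\[N+](=O)[O-]`: C4 bears a methyl group and C8 bears the nitro group. Drawn for the endo nitro-bearing carbon at oxygen path, the reaction is `C/[N+:6]([O-:3])=[CH:5]/C1CC1.C/[CH:4]=[CH:8]\[N+](=O)[O-]>>C[N:6]1[O:3][C@@H:8]([N+](=O)[O-])[C@@H:4](C)[C@@H:5]1C1CC1`. Here C5-C4 and O3-C8 form, and the nitro-bearing carbon ends up bonded to oxygen. The other way of joining forms C5-C8 and O3-C4, and the nitro-bearing carbon ends up bonded to carbon. In every product C5-N6 and C4-C8 drop to a single bond. Each product holds a ring of five atoms. There are four paths: endo nitro-bearing carbon at oxygen, exo nitro-bearing carbon at oxygen, endo nitro-bearing carbon at carbon and exo nitro-bearing carbon at carbon.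

Two questions stay open. How far have the new bonds come at each transition state? How high is each barrier?

The bond orders are of Wiberg's kind, in the IAO basis, at B3LYP-D3(BJ)/def2-SVP. Take the endo case at oxygen: C5-C4 has made 51% of its change in bond order at the transition state of the endo nitro-bearing carbon at oxygen path, and O3-C8 has made 30% of its change in bond order. The exo case at oxygen forms the same pair of bonds: C5-C4 has made 49% of its change in bond order at the transition state of the exo nitro-bearing carbon at oxygen path, and O3-C8 has made 31% of its change in bond order. The endo case at carbon forms C5-C8 and O3-C4: C5-C8 has made 34% of its change in bond order at the transition state of the endo nitro-bearing carbon at carbon path, and O3-C4 has made 53% of its change in bond order. The exo case at carbon forms that same pair: C5-C8 has made 33% of its change in bond order at the transition state of the exo nitro-bearing carbon at carbon path, and O3-C4 has made 50% of its change in bond order.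

Now the heights. Energies are given in electronic energy at ωB97M-V/def2-TZVP//B3LYP-D3(BJ)/def2-SVP in the gas phase and a barrier is counted from the separated molecules, unless something else is named. In the calculation, the endo case at oxygen has a barrier of 12.1 kcal/mol in electronic energy above the separated molecules at ωB97M-V/def2-TZVP//B3LYP-D3(BJ)/def2-SVP in the gas phase on the endo nitro-bearing carbon at oxygen path. The exo case at oxygen has a barrier of 13.1 kcal/mol in electronic energy above the separated molecules at ωB97M-V/def2-TZVP//B3LYP-D3(BJ)/def2-SVP in the gas phase on the exo nitro-bearing carbon at oxygen path. The endo case at carbon shows a barrier of 6.2 kcal/mol in electronic energy above the separated molecules at ωB97M-V/def2-TZVP//B3LYP-D3(BJ)/def2-SVP in the gas phase on the endo nitro-bearing carbon at carbon path. The exo case at carbon comes to a barrier of 5.5 kcal/mol in electronic energy above the separated molecules at ωB97M-V/def2-TZVP//B3LYP-D3(BJ)/def2-SVP in the gas phase on the exo nitro-bearing carbon at carbon path.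

Set the two carbon cases side by side: the barrier in electronic energy above the separated molecules at ωB97M-V/def2-TZVP//B3LYP-D3(BJ)/def2-SVP in the gas phase of the exo nitro-bearing carbon at carbon path and that of the endo nitro-bearing carbon at carbon path lie 0.7 kcal/mol apart, which counts as about the same. The exo nitro-bearing carbon at carbon path and the endo nitro-bearing carbon at carbon path lie too close to name a winner. Against the endo case at oxygen, from the endo nitro-bearing carbon at oxygen path to the exo nitro-bearing carbon at carbon path the barrier in electronic energy above the separated molecules at ωB97M-V/def2-TZVP//B3LYP-D3(BJ)/def2-SVP in the gas phase goes down by 6.6 kcal/mol, from 12.1 kcal/mol to 5.5 kcal/mol. Across all four paths, the computed barriers span a range of 7.6 kcal/mol between the lowest and the highest value of the barrier in electronic energy above the separated molecules at ωB97M-V/def2-TZVP//B3LYP-D3(BJ)/def2-SVP in the gas phase in the series.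

What differs at the transition states? For the two oxygen cases, the transition state of the exo nitro-bearing carbon at oxygen path is early, while the transition state of the endo nitro-bearing carbon at oxygen path is central. For the two carbon cases, the transition state of the endo nitro-bearing carbon at carbon path is central, and the transition state of the exo nitro-bearing carbon at carbon path is central.

Which new bond has come further at oxygen? In the exo case, at the transition state of the exo nitro-bearing carbon at oxygen path, O3-C8 is less advanced than C5-C4, and in the endo case, at the transition state of the endo nitro-bearing carbon at oxygen path, O3-C8 is less advanced than C5-C4.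

How even is the bond making? The oxygen cases show a synchronicity of 0.74 at the transition state of the endo nitro-bearing carbon at oxygen path and a synchronicity of 0.77 at the transition state of the exo nitro-bearing carbon at oxygen path. The carbon cases show a synchronicity of 0.79 at the transition state of the endo nitro-bearing carbon at carbon path and a synchronicity of 0.79 at the transition state of the exo nitro-bearing carbon at carbon path.

Last come the products. In rising order of the reaction energy in electronic energy between the separate, relaxed molecules of the two sides at ωB97M-V/def2-TZVP//B3LYP-D3(BJ)/def2-SVP in the gas phase: the endo nitro-bearing carbon at oxygen path, -38.3 kcal/mol, and the endo nitro-bearing carbon at carbon path, -38.1 kcal/mol, about the same; the exo nitro-bearing carbon at carbon path, -34.7 kcal/mol, and the exo nitro-bearing carbon at oxygen path, -34.7 kcal/mol, about the same.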